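How high is the barrier of this step, and which of its many numbers deserves that name?

Begin with the drawing, `C/[CH:4]=[CH:9]/[CH:2]=[CH:3]/Cl.FC(F)(F)c1cccc([CH:5]=[O:6])c1>>C[C@H:4]1[CH:9]=[CH:2][C@@H:3](Cl)[C@H:5](c2cccc(C(F)(F)F)c2)[O:6]1`. On the diene side, C3 carries the chlorine and C4 the methyl group. On the other side, C5 is the carbonyl carbon bonded to O6, and it carries a benzene ring with a trifluoromethyl group. C3-C5 and C4-O6 are the new bonds, C2-C3, C4-C9 and C5-O6 drop to single bonds and C2-C9 rises to a double bond. The product is a six-membered ring containing O6.

The step drawn here, read from left to right, is a hetero-Diels-Alder reaction of a diene with a heterodienophile.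

From these structures alone, what height should one guess? The forecaster judged the diene only modestly nucleophilic. It reasoned that the carbonyl would be a poor partner here. It thought the trifluoromethyl group would make that partner somewhat more receptive. The forecaster expected distortion of both partners to cost energy. It also expected little polar acceleration. For the energy of reaction, the forecaster reasoned that trading two pi bonds for two sigma bonds should be favourable, but it thought the lost conjugation of the carbonyl would limit the gain.

Now for numbers. Here the level is ωB97M-V/def2-TZVP//B3LYP-D3(BJ)/def2-SVP in the gas phase, energies are told in electronic energy and a barrier is measured from the separated molecules, save where something else is named. On that footing the calculation finds a 23.1 kcal/mol barrier in electronic energy above the separated molecules at ωB97M-V/def2-TZVP//B3LYP-D3(BJ)/def2-SVP in the gas phase. The blind forecast of 26.0 kcal/mol for the barrier in electronic energy above the separated molecules at ωB97M-V/def2-TZVP//B3LYP-D3(BJ)/def2-SVP in the gas phase lies 2.9 kcal/mol over the calculated value.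

All the numbers that follow belong to one and the same saddle point. Start from that bare electronic value and change the kind of energy. Zero-point energy comes next, with a 24.7 kcal/mol barrier in electronic energy with zero-point energy above the separated molecules at ωB97M-V/def2-TZVP//B3LYP-D3(BJ)/def2-SVP in the gas phase. The enthalpy of activation is the enthalpy difference between the saddle point and the starting molecules, with zero-point and thermal motion counted. Enthalpy gives a 23.9 kcal/mol barrier in enthalpy above the separated molecules at ωB97M-V/def2-TZVP//B3LYP-D3(BJ)/def2-SVP in the gas phase. Free energy brings a 38.2 kcal/mol barrier in free energy (harmonic, 1 atm) above the separated molecules at ωB97M-V/def2-TZVP//B3LYP-D3(BJ)/def2-SVP in the gas phase. Handling the low modes differently gives a 39.4 kcal/mol barrier in free energy (low modes after Grimme, 1 atm) above the separated molecules at ωB97M-V/def2-TZVP//B3LYP-D3(BJ)/def2-SVP in the gas phase. Changing the standard state gives a 36.3 kcal/mol barrier in free energy (harmonic, 1 M) above the separated molecules at ωB97M-V/def2-TZVP//B3LYP-D3(BJ)/def2-SVP in the gas phase and a 37.5 kcal/mol barrier in free energy (low modes after Grimme, 1 M) above the separated molecules at ωB97M-V/def2-TZVP//B3LYP-D3(BJ)/def2-SVP in the gas phase.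

Now keep the geometries and change the method. With the saddle point and the minima on both sides kept as optimised at B3LYP-D3(BJ)/def2-SVP, the barrier in electronic energy above the separated molecules in the gas phase comes to 17.4 kcal/mol at B3LYP-D3(BJ)/def2-SVP, 21.7 kcal/mol at B3LYP-D3(BJ)/def2-TZVP, 20.3 kcal/mol at M06-2X/6-31G(d) and 23.1 kcal/mol at ωB97M-V/def2-TZVP. Compare two of these with the level of the geometry itself. With B3LYP-D3(BJ)/def2-SVP as the reference, B3LYP-D3(BJ)/def2-TZVP//B3LYP-D3(BJ)/def2-SVP gives a barrier, counted from the separated molecules, that is 4.3 kcal/mol higher, in electronic energy in the gas phase. With B3LYP-D3(BJ)/def2-SVP as the reference, M06-2X/6-31G(d)//B3LYP-D3(BJ)/def2-SVP gives a barrier, counted from the separated molecules, that is 2.9 kcal/mol higher, in electronic energy in the gas phase.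

Last comes a solvent around the same saddle point. Going from the gas phase to a conductor-like polarizable continuum model of acetonitrile at B3LYP-D3(BJ)/def2-SVP, in electronic energy, raises the barrier, counted from the separated molecules, by 1.4 kcal/mol, and going from the gas phase to the SMD (solvation model based on density) continuum model of acetonitrile at B3LYP-D3(BJ)/def2-SVP, in electronic energy, raises the barrier, counted from the separated molecules, by 1.4 kcal/mol. A second solvent comes next. Going from the gas phase to a conductor-like polarizable continuum model of toluene at B3LYP-D3(BJ)/def2-SVP, in electronic energy, moves the barrier, counted from the separated molecules, by 0.8 kcal/mol: the two values count as about the same, and going from the gas phase to the SMD (solvation model based on density) continuum model of toluene at B3LYP-D3(BJ)/def2-SVP, in electronic energy, raises the barrier, counted from the separated molecules, by 1.5 kcal/mol.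

Where does the step lead? The path shows a -21.1 kcal/mol reaction energy in electronic energy between the minima at the two ends of the path at ωB97M-V/def2-TZVP//B3LYP-D3(BJ)/def2-SVP in the gas phase. The calculation also holds a -15.3 kcal/mol reaction energy in electronic energy between the minima at the two ends of the path at B3LYP-D3(BJ)/def2-SVP in the gas phase. The two sides show a -25.5 kcal/mol reaction energy in electronic energy between the separate, relaxed molecules of the two sides at ωB97M-V/def2-TZVP//B3LYP-D3(BJ)/def2-SVP in the gas phase. The blind forecast of -15.0 kcal/mol for the reaction energy in electronic energy between the separate, relaxed molecules of the two sides at ωB97M-V/def2-TZVP//B3LYP-D3(BJ)/def2-SVP in the gas phase lies 10.5 kcal/mol over the calculated value.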